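`CC(C)(C)[N:3]=[N+:5]=[N-:8].C[C:9]#[C:1]Br>>CC(C)(C)[n:3]1[n:5][n:8][c:9](C)[c:1]1Br`

`Cc1ccc([N:3]=[N+:5]=[N-:8])cc1.C[C:9]#[C:1]Br>>Cc1ccc(-[n:3]2[n:5][n:8][c:9](C)[c:1]2Br)cc1`

Each of the two reactions drawn here, read from left to right, is a 1,3-dipolar cycloaddition of an azide to an alkyne.

The single change between the two structures lies on N3, an atom that gains a bond in the reaction: the tert-butyl member has a tert-butyl group there, bonded through its central carbon, and the 4-methylphenyl member has a benzene ring, bonded through one ring carbon and carrying a methyl group at the ring position opposite that carbon. Each azide is a chain of three nitrogens, N3, N5 and N8, with the formal positive charge on the central N5 and the formal negative charge on the terminal N8. The partner is the same in both members, a three-carbon alkyne: C1 carries the bromine, C9 carries a methyl group, and the two are joined by a triple bond. Two bonds form in each reaction, N3-C1 and N8-C9, and the drawing shows no bond that breaks. Each product is a triazole, a five-membered ring of N3, N5, N8, C9 and C1 with no formal charges, in which the bromine on C1 stands next to the substituted N3 and the methyl group on C9 stands next to N8.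

The numbers compared are electronic energies at B3LYP-D3(BJ)/def2-SVP; the zero of both barriers is the separated molecules; the geometries come from the gas phase for both media; two barriers that lie 1.0 kcal/mol or less apart count as too close to call.

For the tert-butyl member the barrier in the gas phase is 16.3 kcal/mol, for the 4-methylphenyl member it is 15.5 kcal/mol: 0.8 kcal/mol apart, and so too close to call.

The barriers in a conductor-like polarizable continuum model of acetonitrile are 18.4 kcal/mol for the tert-butyl member and 17.2 kcal/mol for the 4-methylphenyl member, a gap of 1.2 kcal/mol with the 4-methylphenyl member as the lower.

The tert-butyl member's barrier moves by +2.1 kcal/mol from the gas phase to the conductor-like model of acetonitrile, the 4-methylphenyl member's by +1.7 kcal/mol: the gap (the 4-methylphenyl member's barrier less the tert-butyl member's) goes from -0.8 kcal/mol to -1.2 kcal/mol and so moves by 0.4 kcal/mol.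

Across 420 counted pairs of 327 reactions in this class, barriers move by 2.0 kcal/mol in the median, gaps by 0.3 kcal/mol, each taken without its sign; in eight of ten pairs the gap moves by 0.8 kcal/mol at most; 226 of the pairs have a gap that is called in the gas phase: in the conductor-like model of acetonitrile the order is kept in 185 of these, turned round in none and too close to call in 41; this pair is one of those counted.

As for a further pair of this class, what the gap is in the gas phase serves as the estimate in the conductor-like model of acetonitrile, and eight of ten stay within 0.8 kcal/mol of that; against a gap's 0.3 kcal/mol, a barrier's own median move is 2.0 kcal/mol: twice as much or more; these numbers are on the change of medium alone, not on how true the continuum model is.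

With 0.4 kcal/mol, the move of this pair's gap lies within the allowance of 0.8 kcal/mol; too close to call in the gas phase, the pair's order is called in the conductor-like model of acetonitrile: the 4-methylphenyl member has the lower barrier.

How often such an estimate holds was counted on some computed cases of the class; for further cases it may hold less often.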